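`C[N+:3]([C-:8](c1ccccc1F)[CH:5]=[CH2:6])=[CH2:1]`

Same in both reactions: a nitrogen N3 bearing a methyl group, a methylene end C1 double-bonded to N3, and on the other side of N3 the formally negative C8, which carries an aryl ring and a vinyl arm C5-C6. Drawn for the 2-fluorophenyl member, `C[N+:3]([C-:8](c1ccccc1F)[CH:5]=[CH2:6])=[CH2:1]>>C[N:3]1[C:8](c2ccccc2F)=[CH:5][CH2:6][CH2:1]1`, and for the 3-fluorophenyl member, `C[N+:3]([C-:8](c1cccc(F)c1)[CH:5]=[CH2:6])=[CH2:1]>>C[N:3]1[C:8](c2cccc(F)c2)=[CH:5][CH2:6][CH2:1]1`. Reading the drawings: C1-C6 forms, N3-C1 drops to a single bond, C5-C6 drops to a single bond and C8-C5 rises to a double bond. The product `CN1CCC=C1c1ccccc1F` has a five-membered ring containing the nitrogen.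

What differs is the place of one atom. The aryl ring sits on C8, a reacting atom. The fluorine stands further off, on the aryl ring: on the carbon beside the attachment point in the 2-fluorophenyl member, one ring position round in the 3-fluorophenyl member.

Open questions for these notes: does a shift of one ring position touch the barrier at all, and in which direction? Does anything change at C1-C6, the new bond? Does the end of the step register the shift?

Barrier first. What follows is electronic energy at ωB97M-V/def2-TZVP on geometries from B3LYP-D3(BJ)/def2-SVP in the gas phase wherever nothing else is named, with each barrier counted from the reactant at its lowest located minimum. In the calculation, from the 2-fluorophenyl member to the 3-fluorophenyl member the barrier in electronic energy above the reactant at its lowest located minimum at ωB97M-V/def2-TZVP//B3LYP-D3(BJ)/def2-SVP in the gas phase goes down by 1.6 kcal/mol, from 10.6 kcal/mol to 9.0 kcal/mol.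

Now the two saddle points, side by side. Bond orders are Wiberg bond orders in the IAO basis, at B3LYP-D3(BJ)/def2-SVP. C1-C6 is the bond to ask about: how long is it at the transition state in each member, and how much of its change in bond order has it made? The two members are about the same in the C1-C6 distance and the share of its change in bond order that C1-C6 has made, all at the transition state. As for the position of the saddle point along the step, the transition state is early in both members.

That leaves the far end of the step, the two five-membered products, which differ in where the fluorine stands. The reaction energy in electronic energy between the separate, relaxed molecules of the two sides at ωB97M-V/def2-TZVP//B3LYP-D3(BJ)/def2-SVP in the gas phase for the 3-fluorophenyl member, -46.5 kcal/mol, is lower than that for the 2-fluorophenyl member, -44.7 kcal/mol.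

Back to the two barriers, this time with the method behind the geometries: the barrier in electronic energy above the reactant at its lowest located minimum at B3LYP-D3(BJ)/def2-SVP in the gas phase for the 3-fluorophenyl member, 10.7 kcal/mol, is lower than that for the 2-fluorophenyl member, 12.0 kcal/mol.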